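We start at the reactant end, with both molecules drawn whole on the board. On one side we have ethene, `[CH2:7]=[CH2:9]`, two methylene carbons, C7 and C9, joined by a double bond. On the other side we have `NC(=O)[C:1](=O)[C:8](N)=O`: a ketone carbon, C1, flanked by two primary amide groups, and one of the amide carbons carries the label C8. The product is `NC(=O)[C:1](=O)[CH2:9][CH2:7][C:8](N)=O`. Let us read off what has to happen. In the product C9 is attached to the ketone carbon and C7 to the amide carbon, so the two methylene carbons now stand between C1 and C8. That means C9-C1 forms, C7-C8 forms, C8-C1 breaks, and C9-C7 drops to a single bond. The whole change is `[CH2:7]=[CH2:9].NC(=O)[C:1](=O)[C:8](N)=O>>NC(=O)[C:1](=O)[CH2:9][CH2:7][C:8](N)=O`. The reacting atoms C1, C9, C7 and C8 form a ring of four atoms at the transition state.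

What do we want to know? Where on the path does the transition state lie? How high is it? Do the two new bonds change at one time or one after the other? And where does C8-C1 stand at each place we stop?

Before we walk, two conventions. For the bookkeeping of bonds, by bond order is meant the Wiberg bond order in the IAO basis, by charge the IAO charge. For the energies, what follows is electronic energy at B3LYP-D3(BJ)/def2-SVP in the gas phase wherever nothing else is named, with each barrier counted from the complex of the two partners.

Now we take a stop close to the reactant end and look at the four-atom ring: the two contacts between ethene and the dicarbonyl backbone, and the backbone bond between them. In the calculation, 2% into the stretch of the path in which the bonds change, the electronic energy at B3LYP-D3(BJ)/def2-SVP in the gas phase stands at 22.3 kcal/mol above the complex of the two partners; C9-C1 is 2.33 Å long (bond order 0.11), C7-C8 is 2.58 Å long (0.02), C8-C1 is 1.58 Å long (0.85).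

Next we ask where the top of the profile is. The computed path says that the transition state lies at 43% of the stretch of the path in which the bonds change. As for its height, the saddle point carries a barrier in electronic energy above the complex of the two partners at B3LYP-D3(BJ)/def2-SVP in the gas phase that comes to 53.4 kcal/mol. A single-point energy on the same geometry yields a barrier in electronic energy above the complex of the two partners at ωB97M-V/def2-TZVP//B3LYP-D3(BJ)/def2-SVP in the gas phase that comes to 55.4 kcal/mol.

We walk on, past the top, toward the product side. The thing to watch there is again the same set of three: the bond from C9 to the ketone carbon, the bond from C7 to the amide carbon, and what remains between C8 and C1. At our second stop, 77% into the stretch of the path in which the bonds change, the electronic energy at B3LYP-D3(BJ)/def2-SVP in the gas phase stands at 24.2 kcal/mol above the complex of the two partners; C9-C1 is 1.51 Å long (bond order 0.94), C7-C8 is 2.05 Å long (0.64), C8-C1 is 2.33 Å long (0.08).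

That leaves the question about the two new bonds, the one at C9 and the one at C7. Do they change at one time or in sequence? On this the calculation is definite: along the path C9-C1 changes before C7-C8.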